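We have on the board `C[C@H]1CC[C@@H]([C:3](C(=O)OCCCl)=[CH2:4])CC2=C(C(=O)C[C@H]21)C.C[C:9](C)C>>C[C:9](C)(C)[CH2:4][C:3]([C@@H]1CC[C@@H]([C@@H]2CC(C(=C2C1)C)=O)C)C(=O)OCCCl`. C4 is a methylene end with two hydrogens, double-bonded to C3. C3 carries the ester group and a ring carbon. C9 is the radical centre of the tert-butyl radical, with three methyl groups on it. One bond forms, C4-C9, and C4-C3 becomes a single bond. The product carries the unpaired electron on C3.

The change drawn is an addition of a carbon radical to the methylene end of an alkene that bears a carbonyl group.

What should we look for from these structures? The forecaster reasoned that the tert-butyl radical is strongly nucleophilic and that the alkene is electron-poor. It expected polar charge transfer from radical to alkene to lower the barrier. The forecaster thought that attack at the methylene end would avoid most of the repulsion. It expected some cost all the same, because the methyl groups on C9 should approach the vinylic hydrogens. The forecaster judged the step strongly exothermic and expected an early transition state with a long forming bond. It expected a low electronic barrier. The free-energy barrier should sit somewhat above that, because soft motions between the partners should tighten at the saddle point.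

Now we turn to the geometry. The calculation shows a C4-C9 length of 2.34 Å at the transition state, with C4-C3 measuring 1.35 Å at the saddle. The forecast of 2.35 Å for C4-C9 came out 0.01 Å too long. For scale, the two flanking structures give C4-C3 of length 1.33 Å at the start of the path and C4-C3 at 1.49 Å at the path's product end, alongside C4-C9 at 1.56 Å in the path's last minimum.

How high is the climb? For the energies, the scale is gas-phase free energy (low modes treated after Grimme, at 298 K and 1 atm), from the complex of the two partners. OrbMol v2 (a neural network potential) gave the energies and geometries. The climb comes out as a 3.7 kcal/mol barrier. The blind forecast of 6.5 kcal/mol for the barrier ended up 2.8 kcal/mol too high. The start is one located arrangement of the partners, in one conformer, which need not be the lowest.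

And the overall balance of the step? Here we have a -22.4 kcal/mol reaction energy between the two end minima. The potential was built to copy ωB97M-V/def2-TZVPD.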